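`C1[C@@H]2N1[CH2:9][C@@H:2]2[OH:8]`

C9-H8, O8-H8 and C2-C9 are the bonds to be made and broken in `C1[C@@H]2N1[CH2:9][C@@H:2]2[OH:8]>>C1[C@@H]([CH:2]=[O:8])N1[CH3:9]`. Its class: steps of two public data sets, computed anew, in which bonds between the same elements form, break and change their order in the same pattern.

The reactant, `[OH:8][C@H:2]1[CH2:9]N2C[C@@H]12`, is a small neutral bicyclic amine with five ring atoms: four carbons and one nitrogen. A three-membered ring holds the nitrogen, an unlabelled methylene carbon and an unlabelled methine carbon. A four-membered ring holds the same nitrogen and the same methine carbon, and its other two atoms are C9 and C2. The nitrogen and the methine carbon are bonded directly, and that bond is common to both rings.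

C9 is a methylene carbon that stands between the nitrogen and C2. C2 is bonded to C9 and to the methine carbon, and it bears one hydrogen and the oxygen O8. O8 bears H8, so the one hydroxyl group of the molecule sits on C2. There is no other substituent on either ring, and nothing in the drawing carries a formal charge.

One bond forms and two break in this step. O8-H8 breaks, and H8 goes over to C9, where C9-H8 forms. C2-C9 breaks, which opens the four-membered ring. O8-C2 rises to a double bond. At the saddle point the reacting atoms C2, O8, H8 and C9 form a ring of four atoms. No bond of the three-membered ring changes.

The product, `[CH3:9]N1C[C@H]1[CH:2]=[O:8]`, is an isomer of the reactant with a new methyl group, C9, on the nitrogen and a new aldehyde group, C2 with O8, on the methine carbon.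

Electronic energies in the gas phase, barriers from the minimum at the reactant end of the path; both levels on geometries from B3LYP-D3(BJ)/def2-SVP. 76.9 kcal/mol at B3LYP/def2-SVP, 76.7 kcal/mol at B3LYP-D3(BJ)/def2-SVP: this step's barrier moves by -0.2 kcal/mol between the two. Among the 194 steps of its class computed alike the median move is 0.0 kcal/mol; between -0.4 kcal/mol and +0.4 kcal/mol lie eight of ten: this step lies inside that span. Between B3LYP/def2-SVP and B3LYP-D3(BJ)/def2-SVP the class's median move is small, 0.0 kcal/mol: on a next step of this class computed alike it is the allowance that counts: 0.4 kcal/mol around the barrier at B3LYP/def2-SVP with the median added, as in eight of ten or more of these steps. For this step the sum is 76.9 kcal/mol and the barrier at B3LYP-D3(BJ)/def2-SVP 76.7 kcal/mol: 0.2 kcal/mol apart, within the allowance; taken as it is, the barrier at B3LYP/def2-SVP misses that at B3LYP-D3(BJ)/def2-SVP by 0.2 kcal/mol; this step is one of the 194 steps counted.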